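The bonds that have to be broken and made are read off the labelled reaction `N#C[C:3]1=[C:6](c2ccccc2Cl)[C@H:8]2O[C@@H:9]1[CH:4]=[CH:7]2>>N#C[c:3]1[c:6](-c2ccccc2Cl)[cH:8]o[cH:9]1.[CH:7]#[CH:4]`. The step drawn here, read from left to right, is a retro-Diels-Alder loss of an alkyne from a 7-oxanorbornadiene to a furan. Two bonds break, C8-C7 and C9-C4, and both are single bonds of the six-membered carbon ring of the reactant. No bond forms between atoms that are unbonded in the reactant; the other four changes are changes of order between atoms already joined. In the bicyclic reactant, the carbons C3, C6, C8, C7, C4 and C9 make up the six-membered ring, and one oxygen atom bridges C8 and C9. These two bridgehead carbons each carry one hydrogen. C8 is bonded to C6, C7 and the oxygen, and C9 is bonded to C3, C4 and the oxygen. The ring holds two double bonds. C6-C3 is the substituted one: C3 bears the cyano group, and C6 bears a phenyl ring with a chlorine on the carbon next to the point of attachment. C4-C7 is the unsubstituted one, with one hydrogen on each of its carbons. Breaking C8-C7 and C9-C4 releases C4 and C7 as ethyne, in which C4-C7 is a triple bond. In the Kekulé form of the other product, C8-C6 rises to a double bond, C3-C9 rises to a double bond, and C6-C3 drops to a single bond. The five-membered ring of the oxygen, C8, C6, C3 and C9 thereby becomes a furan, and the bridging oxygen is now its ring oxygen.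

Counted from the reactant at its lowest located minimum; in this class one molecule passes through the saddle point; all at B3LYP-D3(BJ)/def2-SVP, geometries and harmonic frequencies too, as an ideal gas at 298.15 K and 1 atm. The Gibbs free energy of activation is the electronic barrier plus the changes in zero-point energy and thermal enthalpy, plus the entropy term, which is minus the temperature times the change in entropy. A correction of -4.2 kcal/mol leads from 39.9 kcal/mol in electronic energy to 35.7 kcal/mol in free energy. By itself the entropy term is -1.5 kcal/mol: on one molecule's way to the saddle point, translation and nearly all rotation stay as they were. 196 reactions of the class are counted: their median correction is -3.8 kcal/mol, and four of five run from -4.4 kcal/mol to -3.0 kcal/mol; here it lies inside that range. Taking 3.8 kcal/mol off the electronic barrier of each of these reactions gave the one in free energy to within 0.8 kcal/mol in at least four cases in five: the margin to keep. For this reaction the median correction gives 36.1 kcal/mol, the computed barrier 35.7 kcal/mol: a gap of 0.4 kcal/mol, inside the margin.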